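The bonds to be made and broken stand in the reaction `COC(=O)[C@@H:6]([CH3:9])[S@:7](C)=[O:2]>>COC(=O)[CH:6]=[CH2:9].C[S:7][OH:2]`: H9-O2 forms, H9-C9 breaks and C6-S7 breaks. The step drawn here, read from left to right, is a sulfoxide syn elimination. The left side is one molecule, `COC(=O)[C@@H:6]([CH3:9])[S@:7](C)=[O:2]`, a methyl ester. Its carbon C6 bears the ester group, one hydrogen, the methyl carbon C9 and the sulfur S7. S7 carries a methyl group and the oxygen O2, drawn with a double bond, and both C6 and S7 are drawn as stereocentres. H9 is one of the three hydrogens on C9. The right side is two molecules. One is methyl acrylate, `[CH2:9]=[CH:6]C(=O)OC`, in which C9-C6 rises to a double bond, with C9 as a methylene end and the ester group on C6. The other is methanesulfenic acid, `C[S:7][OH:2]`, in which S7 bears its methyl group and a single bond to O2, and O2 bears the former H9. All energies are electronic energies in the gas phase; reaction energies are differences between the separate, relaxed molecules of the two sides; both levels are run on one set of geometries, from B3LYP-D3(BJ)/def2-SVP. The reaction energy of this step is 12.1 kcal/mol at B3LYP-D3(BJ)/def2-SVP, 17.8 kcal/mol at ωB97M-V/def2-TZVP; that is a shift of +5.7 kcal/mol. Among the 87 steps counted for this class, shifts run from +4.6 kcal/mol to +7.3 kcal/mol in eight cases of ten, with a median of +6.2 kcal/mol; among those counted, this step lies inside that span. Given a further step of the class, its reaction energy at B3LYP-D3(BJ)/def2-SVP plus 6.2 kcal/mol stands for the one at ωB97M-V/def2-TZVP; 1.6 kcal/mol is the margin (how far that span reaches from its median); that margin is on the change of level alone. This step by the rule: 12.1 kcal/mol plus 6.2 kcal/mol comes to 18.3 kcal/mol; the calculation at ωB97M-V/def2-TZVP has 17.8 kcal/mol, 0.5 kcal/mol away, inside the margin.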